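`C=C/[CH:4]=[N+:3](/C)[O-:9].c1coc([C:7]#[N:2])n1`

What does replacing the oxazol-2-yl group on C7 by a trifluoromethyl group do to the barrier and to the transition state of the ring closure `C=C/[CH:4]=[N+:3](/C)[O-:9].c1coc([C:7]#[N:2])n1>>C=C[C@@H:4]1[N:3](C)[O:9][C:7](c2ncco2)=[N:2]1`?

The bonds change in a ring of five atoms: C4, N3 and O9 come from `C=C/[CH:4]=[N+:3](/C)[O-:9]`, and C7 and N2 come from the nitrile function of `c1coc([C:7]#[N:2])n1` or, in the trifluoromethyl member, of `FC(F)(F)[C:7]#[N:2]`. Two bonds form, C4-N2 and O9-C7. C4-N3 drops to a single bond, and N2-C7, drawn triple in the reactant, is drawn double in the product. The one change sits on C7, an atom that gains a bond, and the group itself stays outside the ring. N2, the other end of the nitrile function, is the direct neighbour of C7 and gains its bond from C4. Two questions stand open. How high is the barrier in each member? And what happens at each of the two new bonds?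

What follows is electronic energy at ωB97M-V/def2-TZVP on geometries from B3LYP-D3(BJ)/def2-SVP in the gas phase wherever nothing else is named, with each barrier counted from the separated molecules. In the calculation, from the oxazol-2-yl member to the trifluoromethyl member the barrier in electronic energy above the separated molecules at ωB97M-V/def2-TZVP//B3LYP-D3(BJ)/def2-SVP in the gas phase goes down by 5.9 kcal/mol, from 12.6 kcal/mol to 6.7 kcal/mol.

Now the transition states, bond by bond. The group stands on C7, and the bond that forms at C7 is O9-C7. How long is it in each member? In the optimised structures, O9-C7 at the transition state of the oxazol-2-yl member, 1.78 Å, is longer than that bond at the transition state of the trifluoromethyl member, 1.70 Å. The other new bond, C4-N2, forms at the neighbour of C7. What length does it have in each member? For this bond, C4-N2 at the transition state of the trifluoromethyl member, 2.21 Å, is longer than that bond at the transition state of the oxazol-2-yl member, 2.13 Å.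

How far have the two forming bonds come on the way to the product, and how evenly do they change? The bond orders are of Wiberg's kind, in the IAO basis, at B3LYP-D3(BJ)/def2-SVP. For the progress of the two, the mean share of their change in bond order that the two forming bonds have made at the transition state of the oxazol-2-yl member, 41%, and that at the transition state of the trifluoromethyl member, 41%, are about the same. As for evenness, the synchronicity at the transition state of the trifluoromethyl member, 0.76, is smaller than that at the transition state of the oxazol-2-yl member, 0.84. Along the path, the transition state is central in both members.

The step ends at the closed rings `C=C[C@H]1N=C(c2ncco2)ON1C` and `C=C[C@H]1N=C(C(F)(F)F)ON1C`, and the reaction energy in electronic energy between the separate, relaxed molecules of the two sides at ωB97M-V/def2-TZVP//B3LYP-D3(BJ)/def2-SVP in the gas phase for the trifluoromethyl member, -29.7 kcal/mol, is lower than that for the oxazol-2-yl member, -25.9 kcal/mol. The calculation that supplied the geometries comes to its own pair of barriers, and the barrier in electronic energy above the separated molecules at B3LYP-D3(BJ)/def2-SVP in the gas phase for the trifluoromethyl member, 5.5 kcal/mol, is lower than that for the oxazol-2-yl member, 11.6 kcal/mol.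

Does the O9-C7 distance at the transition state go along with the barrier here?

In this pair the lower barrier in electronic energy above the separated molecules at ωB97M-V/def2-TZVP//B3LYP-D3(BJ)/def2-SVP in the gas phase goes with the shorter O9-C7 distance at the transition state.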